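`Cl[C:1]1=[CH:8][CH:6]=[CH:5]C1.c1coc(C[CH:4]=[O:7])n1`

The chlorine sits on C1, a diene end, which is doubly bonded to C8 and also joined to the ring methylene. C6 links C8 to C5, the other diene end, and C5 is attached to the same methylene. In the aldehyde, the carbonyl carbon C4 bears one hydrogen and a methylene arm ending in an oxazole ring, and O7 is the carbonyl oxygen. The reaction as drawn is `Cl[C:1]1=[CH:8][CH:6]=[CH:5]C1.c1coc(C[CH:4]=[O:7])n1>>Cl[C@@:1]12C[C@@H:5]([CH:6]=[CH:8]1)[C@H:4](Cc1ncco1)[O:7]2`.

The step drawn here, read from left to right, is a hetero-Diels-Alder reaction of a diene with a heterodienophile.

C5-C4 and C1-O7 are the two new bonds. C4-O7, C5-C6 and C8-C1 each drop to a single bond, and C6-C8 rises to a double bond. On this exo path, the reacting atoms of the transition state form a ring of six atoms.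

From the structures, one would expect the carbonyl group to be a poor dienophile. The forecaster reasoned that its double bond was strong and polarized, and that the aldehyde had only a weakly donating alkyl arm. The ring-locked diene should be intrinsically reactive, and the chlorine on C1 should change the barrier little. The forecaster reasoned that a strong carbon-oxygen pi bond would be sacrificed, and that the new bicyclic framework would exact a price. The reaction should still run downhill, but it should release less than an all-carbon cycloaddition would.

What follows is electronic energy at ωB97M-V/def2-TZVP on geometries from B3LYP-D3(BJ)/def2-SVP in the gas phase, with each barrier counted from the separated molecules, wherever nothing else is named. The calculation arrives at an 18.6 kcal/mol barrier in electronic energy above the separated molecules at ωB97M-V/def2-TZVP//B3LYP-D3(BJ)/def2-SVP in the gas phase. On the barrier, the blind forecast of 27.0 kcal/mol for the barrier in electronic energy above the separated molecules at ωB97M-V/def2-TZVP//B3LYP-D3(BJ)/def2-SVP in the gas phase was 8.4 kcal/mol too high.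

Zero-point vibration brings a 20.9 kcal/mol barrier in electronic energy with zero-point energy above the separated molecules at ωB97M-V/def2-TZVP//B3LYP-D3(BJ)/def2-SVP in the gas phase. Enthalpy gives a 20.1 kcal/mol barrier in enthalpy above the separated molecules at ωB97M-V/def2-TZVP//B3LYP-D3(BJ)/def2-SVP in the gas phase. Passing to free energy, the calculation has a 34.4 kcal/mol barrier in free energy (harmonic, 1 atm) above the separated molecules at ωB97M-V/def2-TZVP//B3LYP-D3(BJ)/def2-SVP in the gas phase. The treatment of low modes after Grimme gives each vibration an entropy between that of a harmonic oscillator and that of a free rotor, closer to the rotor the softer the vibration, while zero-point energy and enthalpy stay harmonic. Under that treatment stands a 35.2 kcal/mol barrier in free energy (low modes after Grimme, 1 atm) above the separated molecules at ωB97M-V/def2-TZVP//B3LYP-D3(BJ)/def2-SVP in the gas phase. Changing the standard state gives a 32.5 kcal/mol barrier in free energy (harmonic, 1 M) above the separated molecules at ωB97M-V/def2-TZVP//B3LYP-D3(BJ)/def2-SVP in the gas phase. With the low modes treated after Grimme, the same change gives a 33.3 kcal/mol barrier in free energy (low modes after Grimme, 1 M) above the separated molecules at ωB97M-V/def2-TZVP//B3LYP-D3(BJ)/def2-SVP in the gas phase.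

The same structures can be taken to other levels of theory: keeping the structures of the saddle point and of the minima on both sides as B3LYP-D3(BJ)/def2-SVP gave them, the barrier in electronic energy above the separated molecules in the gas phase is 14.8 kcal/mol at B3LYP-D3(BJ)/def2-SVP, 21.7 kcal/mol at B3LYP/6-31G(d), 13.8 kcal/mol at B3LYP-D3(BJ)/6-31G(d), 14.3 kcal/mol at PBE0-D3(BJ)/def2-TZVP and 18.6 kcal/mol at ωB97M-V/def2-TZVP. Going from B3LYP-D3(BJ)/def2-SVP to B3LYP/6-31G(d)//B3LYP-D3(BJ)/def2-SVP, in electronic energy in the gas phase, raises the barrier, counted from the separated molecules, by 6.9 kcal/mol. Going from B3LYP-D3(BJ)/def2-SVP to B3LYP-D3(BJ)/6-31G(d)//B3LYP-D3(BJ)/def2-SVP, in electronic energy in the gas phase, moves the barrier, counted from the separated molecules, by 1.0 kcal/mol: the two values count as about the same. Going from B3LYP-D3(BJ)/def2-SVP to PBE0-D3(BJ)/def2-TZVP//B3LYP-D3(BJ)/def2-SVP, in electronic energy in the gas phase, moves the barrier, counted from the separated molecules, by 0.5 kcal/mol: the two values count as about the same.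

Continuum solvent models come last. Going from the gas phase to a conductor-like polarizable continuum model of acetonitrile at B3LYP-D3(BJ)/def2-SVP, in electronic energy, raises the barrier, counted from the separated molecules, by 1.8 kcal/mol. Going from the gas phase to the SMD (solvation model based on density) continuum model of acetonitrile at B3LYP-D3(BJ)/def2-SVP, in electronic energy, raises the barrier, counted from the separated molecules, by 2.6 kcal/mol. Going from the gas phase to a conductor-like polarizable continuum model of toluene at B3LYP-D3(BJ)/def2-SVP, in electronic energy, moves the barrier, counted from the separated molecules, by 1.0 kcal/mol: the two values count as about the same. Going from the gas phase to the SMD (solvation model based on density) continuum model of toluene at B3LYP-D3(BJ)/def2-SVP, in electronic energy, raises the barrier, counted from the separated molecules, by 1.7 kcal/mol.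

The step leads on to the bicyclic ether. The path has a -8.8 kcal/mol reaction energy in electronic energy between the minima at the two ends of the path at ωB97M-V/def2-TZVP//B3LYP-D3(BJ)/def2-SVP in the gas phase. The geometry's own level has a -3.6 kcal/mol reaction energy in electronic energy between the minima at the two ends of the path at B3LYP-D3(BJ)/def2-SVP in the gas phase. The calculation also yields a -15.2 kcal/mol reaction energy in electronic energy between the separate, relaxed molecules of the two sides at ωB97M-V/def2-TZVP//B3LYP-D3(BJ)/def2-SVP in the gas phase. The blind forecast of -13.0 kcal/mol for the reaction energy in electronic energy between the separate, relaxed molecules of the two sides at ωB97M-V/def2-TZVP//B3LYP-D3(BJ)/def2-SVP in the gas phase was 2.2 kcal/mol too high.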